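In the reactant `C[N+:7](C)([CH2-:5])[CH2:4][CH2:9]CC#N`, N7 bears a positive formal charge and C5, a methylene carbon bonded to it, bears a negative one. Two methyl groups are also bonded to N7, and the chain leaves it through the methylene carbon C4. The next carbon, C9, holds H9 and a cyanomethyl group, whose cyano group stands outside the bonds that change. The step as drawn is `C[N+:7](C)([CH2-:5])[CH2:4][CH2:9]CC#N>>C[N:7](C)[CH3:5].N#CC[CH:9]=[CH2:4]`. The step drawn here, read from left to right, is an alpha',beta elimination of a free ammonium ylide over five centres, the ylide carbon taking the beta hydrogen, giving an alkene and a tertiary amine. Read from the drawing, H9-C5 forms, H9-C9 breaks, C4-N7 breaks, and C9-C4 rises to a double bond. Both formal charges are gone at the end: the two products are neutral, a tertiary amine and an alkene that keeps the cyano group.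

How high is the saddle point between these structures? Is that height one number, or does it move with the kind of energy, with the level of theory at fixed geometry, and with a continuum medium? And where does the path end relative to the reactant?

What follows is electronic energy at ωB97M-V/def2-TZVP on geometries from B3LYP-D3(BJ)/def2-SVP in the gas phase wherever nothing else is named, with each barrier counted from the reactant at its lowest located minimum. In the calculation, the step faces a 10.3 kcal/mol barrier in electronic energy above the reactant at its lowest located minimum at ωB97M-V/def2-TZVP//B3LYP-D3(BJ)/def2-SVP in the gas phase.

The kind of energy comes first, one term at a time. With zero-point energy, the step has a 9.1 kcal/mol barrier in electronic energy with zero-point energy above the reactant at its lowest located minimum at ωB97M-V/def2-TZVP//B3LYP-D3(BJ)/def2-SVP in the gas phase. Thermal terms then bring a 9.1 kcal/mol barrier in enthalpy above the reactant at its lowest located minimum at ωB97M-V/def2-TZVP//B3LYP-D3(BJ)/def2-SVP in the gas phase. The free energy of activation is the difference in Gibbs free energy between the saddle point and the reactant, the quantity that enters the rate constant. The harmonic treatment of the vibrations gives a 9.0 kcal/mol barrier in free energy (harmonic, 1 atm) above the reactant at its lowest located minimum at ωB97M-V/def2-TZVP//B3LYP-D3(BJ)/def2-SVP in the gas phase. With the low modes treated after Grimme, the figure is a 9.1 kcal/mol barrier in free energy (low modes after Grimme, 1 atm) above the reactant at its lowest located minimum at ωB97M-V/def2-TZVP//B3LYP-D3(BJ)/def2-SVP in the gas phase. Moving the standard state gives a 9.0 kcal/mol barrier in free energy (harmonic, 1 M) above the reactant at its lowest located minimum at ωB97M-V/def2-TZVP//B3LYP-D3(BJ)/def2-SVP in the gas phase for the harmonic treatment and a 9.1 kcal/mol barrier in free energy (low modes after Grimme, 1 M) above the reactant at its lowest located minimum at ωB97M-V/def2-TZVP//B3LYP-D3(BJ)/def2-SVP in the gas phase for the Grimme one. The same passage from electronic to free energy can also be followed on the level that produced the geometries. Going from electronic energy to free energy (harmonic, 1 atm) at B3LYP-D3(BJ)/def2-SVP in the gas phase lowers the barrier, counted from the reactant at its lowest located minimum, by 1.3 kcal/mol.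

The level of theory is the next variable, with the structures held in place. Keeping the structures of the saddle point and of the minima on both sides as B3LYP-D3(BJ)/def2-SVP gave them, the barrier in electronic energy above the reactant at its lowest located minimum in the gas phase is 6.9 kcal/mol at B3LYP-D3(BJ)/def2-SVP, 7.5 kcal/mol at B3LYP/6-31G(d), 6.7 kcal/mol at B3LYP-D3(BJ)/def2-TZVP, 9.7 kcal/mol at ωB97X-D/def2-TZVP and 10.3 kcal/mol at ωB97M-V/def2-TZVP. Taken singly, in electronic energy in the gas phase, the change from B3LYP-D3(BJ)/def2-SVP to B3LYP/6-31G(d)//B3LYP-D3(BJ)/def2-SVP moves the barrier, counted from the reactant at its lowest located minimum, by 0.6 kcal/mol, which counts as about the same. Next, in electronic energy in the gas phase, the change from B3LYP-D3(BJ)/def2-SVP to B3LYP-D3(BJ)/def2-TZVP//B3LYP-D3(BJ)/def2-SVP moves the barrier, counted from the reactant at its lowest located minimum, by 0.2 kcal/mol, which counts as about the same. Then, in electronic energy in the gas phase, the change from B3LYP-D3(BJ)/def2-SVP to ωB97X-D/def2-TZVP//B3LYP-D3(BJ)/def2-SVP raises the barrier, counted from the reactant at its lowest located minimum, by 2.8 kcal/mol.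

A continuum medium enters last. For acetonitrile, going from the gas phase to a conductor-like polarizable continuum model of acetonitrile at B3LYP-D3(BJ)/def2-SVP, in electronic energy, raises the barrier, counted from the reactant at its lowest located minimum, by 3.0 kcal/mol, and going from the gas phase to the SMD (solvation model based on density) continuum model of acetonitrile at B3LYP-D3(BJ)/def2-SVP, in electronic energy, raises the barrier, counted from the reactant at its lowest located minimum, by 3.0 kcal/mol. For toluene, going from the gas phase to a conductor-like polarizable continuum model of toluene at B3LYP-D3(BJ)/def2-SVP, in electronic energy, raises the barrier, counted from the reactant at its lowest located minimum, by 1.8 kcal/mol, and going from the gas phase to the SMD (solvation model based on density) continuum model of toluene at B3LYP-D3(BJ)/def2-SVP, in electronic energy, raises the barrier, counted from the reactant at its lowest located minimum, by 1.7 kcal/mol.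

The path ends at the amine and the alkene. The step has a reaction energy in electronic energy between the minima at the two ends of the path at B3LYP-D3(BJ)/def2-SVP in the gas phase that comes to -47.4 kcal/mol. The step shows a reaction energy in electronic energy between the minima at the two ends of the path at ωB97M-V/def2-TZVP//B3LYP-D3(BJ)/def2-SVP in the gas phase that comes to -41.3 kcal/mol.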